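Read the drawing from the carbonyl end: `C/[C:6]([CH3:1])=[C:2](\c1ccc(F)cc1)[CH:4]=[O:9]>>C[C:6](=[CH2:1])/[C:2](c1ccc(F)cc1)=[CH:4]\[OH:9]`. C4 is an aldehyde carbon, double-bonded to O9, and it sits on C2. C2 also carries a fluorinated phenyl ring, with the fluorine opposite the ring's link to C2, and C2 is double-bonded to C6. C6 holds two methyl groups. One of them, C1, stands on the same side of the C6-C2 double bond as C4, and it bears the hydrogen H1 that moves. The other methyl group, the phenyl ring and the hydrogen on C4 appear unchanged on the right-hand side.

Trace the chain: C1, C6, C2, C4, O9. That makes five heavy atoms, and H1 is drawn on one end of the chain on the left and on the other end on the right. The drawing asks for one new bond and one broken bond: H1-O9 forms and H1-C1 breaks. The drawn double bonds shift along the chain as well: C1-C6 rises to a double bond, C2-C4 rises to a double bond, C6-C2 drops to a single bond and C4-O9 drops to a single bond. On the right-hand side C1 is a methylene end on C6, and O9 is a hydroxyl group on C4. Left of the arrow, the molecule has one carbon-carbon double bond outside the phenyl ring and one carbon-oxygen double bond. Right of the arrow, it has two carbon-carbon double bonds outside the ring and no carbon-oxygen double bond.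

The step drawn here, read from left to right, is a [1,5] sigmatropic shift of hydrogen from a methyl group, cis to the carbonyl group, to the oxygen of an enone or enal, giving a dienol.

On the numbers: unless something else is named, barriers are counted from the minimum at the reactant end of the path and given in electronic energy, in the gas phase, at B3LYP-D3(BJ)/def2-SVP. Bond orders are Wiberg bond orders in the IAO basis. The path runs in one stage.

The atoms to watch are H1 and its two neighbours, C1 and O9. 25% of the way along the stretch of the path in which the bonds change, the electronic energy at B3LYP-D3(BJ)/def2-SVP in the gas phase lies 17.0 kcal/mol above the minimum at the reactant end of the path; H1-O9 measures 1.55 Å (bond order 0.14), H1-C1 measures 1.14 Å (0.76).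

Where does the transition state lie? The transition state is reached at 43% of the stretch of the path in which the bonds change.

How high does that transition state stand? The climb comes out as a barrier of 25.6 kcal/mol at B3LYP-D3(BJ)/def2-SVP in the gas phase, in electronic energy, above the minimum at the reactant end of the path, next to a barrier of 28.8 kcal/mol at ωB97M-V/def2-TZVP//B3LYP-D3(BJ)/def2-SVP in the gas phase, in electronic energy, above the minimum at the reactant end of the path.

How far has the bond order changed at the transition state? At the transition state the two forming and breaking bonds stand, on average, at 53% of their change in bond order; under 40% counts as early and over 60% as late, so it is central; the per cent of the stretch measures something else, the place on the way.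

Back to H1, C1 and O9. 98% of the way along the stretch of the path in which the bonds change, the electronic energy at B3LYP-D3(BJ)/def2-SVP in the gas phase lies 12.6 kcal/mol above the minimum at the reactant end of the path; H1-O9 measures 0.98 Å (bond order 0.77), H1-C1 measures 1.91 Å (0.07). At 98% of that stretch the path is not yet at its end: the energy there lies 4.3 kcal/mol above the minimum at the product end of the path. The step carries an 8.3 kcal/mol reaction energy at B3LYP-D3(BJ)/def2-SVP in the gas phase, in electronic energy, between the minima at the two ends of the path.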